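The ring of atoms in which the bonds change can be traced in the drawn reaction: `COC/[C:3](C)=[S+:8]/[O-:2].COC(=O)[CH:4]=[CH2:9]>>COC[C@@:3]1(C)[S:8][O:2][C@@H:4](C(=O)OC)[CH2:9]1`. As drawn, from left to right, this step is a 1,3-dipolar cycloaddition of a sulfine (a thiocarbonyl oxide) to an alkene. At the saddle point the reacting atoms form a ring of five atoms: C3, S8 and O2 come from the sulfine `COC/C(C)=[S+]/[O-]`, and C4 and C9 come from the alkene `C=CC(=O)OC`.

Take the sulfine. C3 is its carbon end, double-bonded to S8, and S8 carries O2 by a single bond. S8 is drawn with a formal positive charge and O2 with a formal negative charge. Besides S8, C3 bears two groups: a methyl group and a methoxymethyl group, whose ether oxygen stands one carbon away from C3.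

The alkene is methyl acrylate. C4 is its inner alkene carbon, carrying one hydrogen and the methyl ester group, with the carbonyl carbon of the ester bonded directly to C4. C9 is the methylene end, with two hydrogens and no other group.

Now the changes. Two bonds form: C3-C9 joins the carbon end of the sulfine to the methylene end of the alkene, and O2-C4 joins the oxygen of the sulfine to the alkene carbon that bears the ester group. C3-S8 drops to a single bond, and C9-C4 drops to a single bond. S8-O2 is drawn as a single bond on both sides of the arrow.

The product `COC[C@:3]1(C)[CH2:9][C@H:4](C(=O)OC)[O:2][S:8]1` is a neutral five-membered ring of three carbons, one sulfur and one oxygen, with the sulfur and the oxygen bonded to each other. The formal charges of the sulfine are gone. In this ring C9 stands between C3 and C4. C3 now carries the methyl group, the methoxymethyl group, S8 and C9, and C4 carries the ester group, a hydrogen, O2 and C9. Both are drawn as stereocentres. In the calculation the saddle point of this step is endo, with the ester carbonyl group s-cis to the reacting C9-C4 double bond.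

Energies are electronic, at B3LYP-D3(BJ)/def2-SVP in the gas phase, counted from the complex of the two partners; how far a bond has come means the share made of its change in Wiberg bond order between the path's two ends. This step's barrier is 16.1 kcal/mol and its reaction energy -25.0 kcal/mol. The saddle point in numbers: C3-C9 2.08 Å (bond order 0.47) and O2-C4 2.29 Å (bond order 0.25). There the two forming bonds have come 37% of their way on the mean; in its class, 299 steps computed alike, the median is 37% and eight of ten lie between 33% and 39%: this step lies inside that span. Up to a reaction energy of -30.6 kcal/mol, their median, these steps make up the more downhill half, with saddle points at a median of 36%; the other half at 38%: in this class the bonds have come less far at the saddle points of the more downhill steps; this step is of the less downhill half. Its class beside two others computed alike, in the order of their median reaction energies; each gives that median and the median of how far the bonds have come at the saddle points: 273 steps of the kind a 1,3-dipolar cycloaddition of a nitrile imine to an alkene: -56.0 kcal/mol, 23%; this step's own class, 299 steps: -30.6 kcal/mol, 37%; 34 steps of the kind a Nazarov cyclisation: -2.8 kcal/mol, 45%. On a next step of this step's class allow for 4 points to either side of the class's median: eight of ten or more of its steps lie within that; less far the more downhill that next step is. The def2-SVP basis is too small for the bonds of oxidised sulfur. On the same geometries the more reliable ωB97M-V/def2-TZVP gives this step a barrier of 23.6 kcal/mol and a reaction energy of -21.9 kcal/mol. At ωB97M-V/def2-TZVP the median reaction energy for this step's class would be about -27 kcal/mol in place of -30.6 kcal/mol.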